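`[F:3][C:6][Cl:8].C[SiH:9](C)C`

C6-Si9, C6-H9 and Si9-H9 are the bonds to be made and broken in the reaction as drawn: `[F:3][C:6][Cl:8].C[SiH:9](C)C>>C[Si:9](C)(C)[C@@H:6]([F:3])[Cl:8]`. As drawn, from left to right, this step is an insertion of a singlet carbene into the Si-H bond of a hydrosilane. The left side holds two molecules. One is the carbene, whose carbon C6 carries two bonds, one to fluorine F3 and one to chlorine Cl8, and no hydrogen: `[F:3][C:6][Cl:8]`. The other is trimethylsilane, in which silicon Si9 bears three methyl groups and the hydrogen H9: `C[SiH:9](C)C`. The right side holds one molecule, (chlorofluoromethyl)trimethylsilane: `C[Si:9](C)(C)[C@@H:6]([F:3])[Cl:8]`. C6-Si9 is a new bond there, from the carbene carbon to silicon. C6-H9 is a new bond as well, from that same carbon to the hydrogen that Si9 holds on the left. Si9-H9 is gone, the one bond lost. On the right side C6 has four bonds, to four different atoms: Si9, the former H9, F3 and Cl8. It is a stereocentre, and the drawing gives it one configuration. Energies, geometries and harmonic frequencies alike come from B3LYP-D3(BJ)/def2-SVP, gas phase; the class is one in which two molecules become one; for both reaction energies the reactant side's energy is taken off the product side's: a difference between the separate, relaxed molecules of the two sides; free energies are for ideal gases at 298.15 K, each species at 1 atm. The correction of this step is +15.9 kcal/mol: its reaction energy is -74.8 kcal/mol in electronic energy and -58.9 kcal/mol in free energy. Two molecules end as one, so free motion has turned into vibration: the entropy term alone comes to +11.6 kcal/mol; zero-point energy and thermal enthalpy make up the other +4.3 kcal/mol of the correction. Taking every class together, over 22,021 computed steps in which two molecules become one, none larger than 28 non-hydrogen atoms, the middle one of the corrections is +18.1 kcal/mol; four in five stay between +16.1 kcal/mol and +19.7 kcal/mol; for a step whose class is not counted, that gives: electronic reaction energy plus 18.1 kcal/mol, margin 2.0 kcal/mol. That margin comes from the classes counted, most of them cycloadditions, and does not hold for every class: many steps that join two molecules add only about 15 kcal/mol. For the 39 steps counted in this class alone the correction has a median of +16.8 kcal/mol and spans +15.1 kcal/mol to +18.3 kcal/mol in four cases of five; this step lies inside that range. With the class known, add 16.8 kcal/mol to a further step's electronic reaction energy to get the one in free energy, with a margin of 1.7 kcal/mol, that range's farthest reach from its median; what the margin covers is the correction's spread, not the error of a reaction energy. The coarser rule, worked on this step, gives -56.7 kcal/mol where the calculation has -58.9 kcal/mol: 2.2 kcal/mol apart, outside the coarser rule's margin of 2.0 kcal/mol. The class's rule yields -74.8 kcal/mol plus 16.8 kcal/mol, that is -58.0 kcal/mol, and leaves 0.9 kcal/mol to the computed -58.9 kcal/mol: inside the class's margin of 1.7 kcal/mol; here the class's rule comes nearer.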